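`F[C:2]1=[C:6](c2ncco2)[O:8][C:9](=[O:4])[C:7]1=[O:10]`

Fluorine sits on C2 and an oxazole ring on C6, the two carbons of the ring double bond. C6 also carries O8, which links it to the carbonyl carbon C9 with its oxygen O4. C9 is bonded to C7, the other carbonyl carbon, with its oxygen O10, and C7 closes the five-membered ring at C2. The reaction as drawn is `F[C:2]1=[C:6](c2ncco2)[O:8][C:9](=[O:4])[C:7]1=[O:10]>>[O+:4]#[C-:9].F[C:2]([C:6](c1ncco1)=[O:8])=[C:7]=[O:10]`.

The step drawn here, read from left to right, is a loss of carbon monoxide from a furan-2,3-dione to an alpha-oxoketene.

Both ring bonds to C9 must go: O8-C9 breaks and C9-C7 breaks, and C9 leaves with O4. In the open fragment, C2-C6 drops to a single bond, C7-C2 rises to a double bond and O8-C6 rises to a double bond; in the departing carbon monoxide, C9-O4 rises to a triple bond.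

What does this step cost, and how far does the number depend on the level? The saddle point and the minima on both sides were optimised at B3LYP-D3(BJ)/def2-SVP in gas phase; every other level here is a single point on those geometries. Unless the sentence names something else, read every energy as electronic energy at B3LYP-D3(BJ)/def2-SVP in the gas phase and every barrier as measured from the reactant at its lowest located minimum. The calculation places the saddle point at a barrier of 35.1 kcal/mol above the reactant at its lowest located minimum, in electronic energy at B3LYP-D3(BJ)/def2-SVP in the gas phase. The two sides of the step stand apart by a reaction energy of 30.6 kcal/mol between the separate, relaxed molecules of the two sides, in electronic energy at B3LYP-D3(BJ)/def2-SVP in the gas phase.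

What remains with the dispersion term taken off? B3LYP/def2-SVP yields a barrier of 35.3 kcal/mol above the reactant at its lowest located minimum, in electronic energy at B3LYP/def2-SVP//B3LYP-D3(BJ)/def2-SVP in the gas phase. For the two sides it yields a reaction energy of 28.1 kcal/mol between the separate, relaxed molecules of the two sides, in electronic energy at B3LYP/def2-SVP//B3LYP-D3(BJ)/def2-SVP in the gas phase. At B3LYP-D3(BJ)/def2-SVP, in electronic energy, the D3(BJ) dispersion term moves the barrier, counted from the reactant at its lowest located minimum, by 0.2 kcal/mol: the two values count as about the same.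

And with the basis set changed, at B3LYP-D3(BJ)/def2-TZVP? This level brings a barrier of 31.3 kcal/mol above the reactant at its lowest located minimum, in electronic energy at B3LYP-D3(BJ)/def2-TZVP//B3LYP-D3(BJ)/def2-SVP in the gas phase. The two sides come out with a reaction energy of 23.3 kcal/mol between the separate, relaxed molecules of the two sides, in electronic energy at B3LYP-D3(BJ)/def2-TZVP//B3LYP-D3(BJ)/def2-SVP in the gas phase. Going from B3LYP-D3(BJ)/def2-SVP to B3LYP-D3(BJ)/def2-TZVP//B3LYP-D3(BJ)/def2-SVP, in electronic energy in the gas phase, lowers the barrier, counted from the reactant at its lowest located minimum, by 3.8 kcal/mol.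

What does M06-2X/6-311+G(d,p) give for the same structures? On those geometries the step costs a barrier of 32.5 kcal/mol above the reactant at its lowest located minimum, in electronic energy at M06-2X/6-311+G(d,p)//B3LYP-D3(BJ)/def2-SVP in the gas phase. Its value for the two sides is a reaction energy of 21.2 kcal/mol between the separate, relaxed molecules of the two sides, in electronic energy at M06-2X/6-311+G(d,p)//B3LYP-D3(BJ)/def2-SVP in the gas phase. Going from B3LYP-D3(BJ)/def2-SVP to M06-2X/6-311+G(d,p)//B3LYP-D3(BJ)/def2-SVP, in electronic energy in the gas phase, lowers the barrier, counted from the reactant at its lowest located minimum, by 2.6 kcal/mol.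

Which values belong to PBE0-D3(BJ)/def2-TZVP? Here the saddle point stands at a barrier of 40.5 kcal/mol above the reactant at its lowest located minimum, in electronic energy at PBE0-D3(BJ)/def2-TZVP//B3LYP-D3(BJ)/def2-SVP in the gas phase. The two sides carry a reaction energy of 33.7 kcal/mol between the separate, relaxed molecules of the two sides, in electronic energy at PBE0-D3(BJ)/def2-TZVP//B3LYP-D3(BJ)/def2-SVP in the gas phase. Going from B3LYP-D3(BJ)/def2-SVP to PBE0-D3(BJ)/def2-TZVP//B3LYP-D3(BJ)/def2-SVP, in electronic energy in the gas phase, raises the barrier, counted from the reactant at its lowest located minimum, by 5.4 kcal/mol.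

That leaves ωB97X-D/def2-TZVP. This level brings a barrier of 35.9 kcal/mol above the reactant at its lowest located minimum, in electronic energy at ωB97X-D/def2-TZVP//B3LYP-D3(BJ)/def2-SVP in the gas phase. For the two sides the calculation has a reaction energy of 24.9 kcal/mol between the separate, relaxed molecules of the two sides, in electronic energy at ωB97X-D/def2-TZVP//B3LYP-D3(BJ)/def2-SVP in the gas phase. Going from B3LYP-D3(BJ)/def2-SVP to ωB97X-D/def2-TZVP//B3LYP-D3(BJ)/def2-SVP, in electronic energy in the gas phase, moves the barrier, counted from the reactant at its lowest located minimum, by 0.8 kcal/mol: the two values count as about the same.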